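`COC(=O)C[C:8]#[N+:1][S-:5].C/[CH:7]=[CH:6]/CC#N`

The question is how high the barrier stands when `COC(=O)C[C:8]#[N+:1][S-:5]` adds across the double bond of four partners that differ in the group on C6, and which other quantities change from member to member beside it.

Two bonds have to be made, C8-C7 and S5-C6, and no bond breaks outright. C7-C6 drops to a single bond, and C8-N1, drawn triple in the reactant, stands double in the product. The reactant is common to all members: its chain of C8, N1 and S5 has a positive formal charge on N1 and a negative one on S5, and the ester group is attached to C8 through a methylene. In the cyanomethyl member the whole change is `COC(=O)C[C:8]#[N+:1][S-:5].C/[CH:7]=[CH:6]/CC#N>>COC(=O)C[C:8]1=[N:1][S:5][C@@H:6](CC#N)[C@@H:7]1C`. The product of that member, `COC(=O)CC1=NS[C@@H](CC#N)[C@@H]1C`, holds a five-membered ring, and so does the product of each other member.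

What differs sits on one atom. In every partner C7 bears a methyl group and C6 bears the group that varies, and C6 is the carbon that bonds to S5. The cyanomethyl member `C/[CH:7]=[CH:6]/CC#N` has a methylene between C6 and the cyano group. The methoxy member `C/[CH:7]=[CH:6]/OC` joins its group to C6 through oxygen, and the methylthio member `C/[CH:7]=[CH:6]/SC` through sulfur. The formyl member `C/[CH:7]=[CH:6]/C=O` has on C6 a carbon with a double bond to oxygen. As drawn, the members form two pairs: carbon is the atom attached to C6 in the cyanomethyl and formyl members, oxygen or sulfur in the methoxy and methylthio members.

How high is the barrier in each? Throughout, energies are given in electronic energy at ωB97M-V/def2-TZVP//B3LYP-D3(BJ)/def2-SVP in the gas phase, unless something else is named, and a barrier is counted from the separated molecules. In the calculation, in rising order of the barrier in electronic energy above the separated molecules at ωB97M-V/def2-TZVP//B3LYP-D3(BJ)/def2-SVP in the gas phase: the cyanomethyl member, 6.0 kcal/mol, and the formyl member, 6.0 kcal/mol, and the methylthio member, 6.9 kcal/mol, about the same; the methoxy member, 8.6 kcal/mol. The spread of these values is a range of 2.6 kcal/mol between the lowest and the highest value of the barrier in electronic energy above the separated molecules at ωB97M-V/def2-TZVP//B3LYP-D3(BJ)/def2-SVP in the gas phase in the series. Beside it stands a range of 3.6 kcal/mol between the lowest and the highest value of the barrier in electronic energy above the separated molecules at B3LYP-D3(BJ)/def2-SVP in the gas phase in the series.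

Does the reaction energy change from member to member as well? In rising order of the reaction energy in electronic energy between the separate, relaxed molecules of the two sides at ωB97M-V/def2-TZVP//B3LYP-D3(BJ)/def2-SVP in the gas phase: the methylthio member, -55.8 kcal/mol, and the cyanomethyl member, -55.3 kcal/mol, about the same; the methoxy member, -53.2 kcal/mol; the formyl member, -51.4 kcal/mol.

Now the geometry of the saddle points. By bond order is meant the Wiberg bond order in the IAO basis, by charge the IAO charge, at B3LYP-D3(BJ)/def2-SVP. The transition state is early in all four members. How long is C8-C7 in each member? The optimised structures show C8-C7 measuring 2.21 Å at the transition state of the cyanomethyl member and C8-C7 measuring 2.21 Å at the transition state of the methoxy member. Next come C8-C7 measuring 2.16 Å at the transition state of the methylthio member and C8-C7 measuring 2.18 Å at the transition state of the formyl member. And the other new bond, S5-C6? In rising order of the length of S5-C6 at the transition state: the cyanomethyl member, 2.77 Å; the formyl member, 2.82 Å; the methylthio member, 3.00 Å; the methoxy member, 3.05 Å.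

How is charge spread over the reacting atoms? The charge on C6, the atom that carries the varied group, is the next quantity. In rising order of the charge on C6 at the transition state: the methylthio member, -0.24 e; the formyl member, -0.20 e; the cyanomethyl member, -0.13 e; the methoxy member, 0.09 e. Its neighbour C7 is the carbon that bonds to C8. In rising order of the charge on C7 at the transition state: the methoxy member, -0.19 e; the methylthio member, -0.16 e, and the cyanomethyl member, -0.15 e, about the same; the formyl member, -0.11 e. There remains S5, drawn with a negative formal charge in the reactant. In rising order of the charge on S5 at the transition state: the methoxy member, -0.10 e, and the methylthio member, -0.08 e, about the same; the cyanomethyl member, -0.01 e; the formyl member, 0.06 e.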